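In `[cH:9]1[cH:6][n:4][n:2][cH:8][n:1]1.C[C:3](C)=[CH2:11]>>C[C:3]1(C)[C@H:6]2[CH:9]=[N:1][C@H:8]([N:2]=[N:4]2)[CH2:11]1`, the ring carbon C8 stands between the two nitrogens N1 and N2, while the ring carbon C6 has N4 and C9 as its neighbours. On the alkene, C3 carries two methyl groups and C11 is a methylene end. Two bonds form, C6-C3 and C8-C11, so C3 goes to the carbon next to N4 and C11 to the carbon between the two nitrogens. The alkene bond C3-C11 drops to a single bond, while N4-N2 and C9-N1 each rise to a double bond. C6 and C8 end up joined by three bridges of two atoms each: C9 and N1, N4 and N2, C3 and C11.

The step drawn here, read from left to right, is a Diels-Alder reaction of an azine with an alkene.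

How high is the barrier of this step? How far does that number move from one kind of energy to the next, and how far when the count starts from the complex of the two partners?

Barriers are counted from the separated molecules; unless something else is named they are given in electronic energy, in the gas phase, at ωB97M-V/def2-TZVP//B3LYP-D3(BJ)/def2-SVP. In the calculation the step has a barrier of 20.5 kcal/mol in electronic energy above the separated molecules at ωB97M-V/def2-TZVP//B3LYP-D3(BJ)/def2-SVP in the gas phase. Zero-point energy comes next, with a barrier of 22.3 kcal/mol in electronic energy with zero-point energy above the separated molecules at ωB97M-V/def2-TZVP//B3LYP-D3(BJ)/def2-SVP in the gas phase. The enthalpy counterpart is a barrier of 21.4 kcal/mol in enthalpy above the separated molecules at ωB97M-V/def2-TZVP//B3LYP-D3(BJ)/def2-SVP in the gas phase. Free energy brings a barrier of 35.4 kcal/mol in free energy (harmonic, 1 atm) above the separated molecules at ωB97M-V/def2-TZVP//B3LYP-D3(BJ)/def2-SVP in the gas phase.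

In the treatment of low modes after Grimme, the entropy of each vibration lies between that of a harmonic oscillator and that of a free rotor, closer to the rotor the softer the vibration, while zero-point energy and enthalpy stay harmonic. That treatment yields a barrier of 35.5 kcal/mol in free energy (low modes after Grimme, 1 atm) above the separated molecules at ωB97M-V/def2-TZVP//B3LYP-D3(BJ)/def2-SVP in the gas phase. The other standard state gives a barrier of 33.5 kcal/mol in free energy (harmonic, 1 M) above the separated molecules at ωB97M-V/def2-TZVP//B3LYP-D3(BJ)/def2-SVP in the gas phase and a barrier of 33.6 kcal/mol in free energy (low modes after Grimme, 1 M) above the separated molecules at ωB97M-V/def2-TZVP//B3LYP-D3(BJ)/def2-SVP in the gas phase.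

The count itself remains open, for the two partners also form a complex, and that minimum is a zero of its own. How far apart do the two zeros lie? Counted from the complex of the two partners the barrier in electronic energy at B3LYP-D3(BJ)/def2-SVP in the gas phase is 5.8 kcal/mol higher than counted from the separated molecules. Keep basis-set superposition in mind: with a double-zeta basis, partners that sit close use each other's basis functions, so the complex and the saddle point both come out a few kcal/mol too low relative to the separated molecules.

Now to the barrier itself, counted from that complex. The step there shows a barrier of 24.8 kcal/mol in electronic energy above the complex of the two partners at ωB97M-V/def2-TZVP//B3LYP-D3(BJ)/def2-SVP in the gas phase. The same zero goes with a barrier of 28.2 kcal/mol in free energy (low modes after Grimme, 1 atm) above the complex of the two partners at ωB97M-V/def2-TZVP//B3LYP-D3(BJ)/def2-SVP in the gas phase.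

Where does the step lead? The path has a reaction energy of -7.9 kcal/mol in electronic energy between the minima at the two ends of the path at B3LYP-D3(BJ)/def2-SVP in the gas phase. The calculation finds a reaction energy of -13.5 kcal/mol in electronic energy between the minima at the two ends of the path at ωB97M-V/def2-TZVP//B3LYP-D3(BJ)/def2-SVP in the gas phase.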